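Start with what you can read off the drawing. Here is the first partner, `CC(=O)/[CH:8]=[N+:7](/C)[O-:4]`, and here is the second, `CC(C)C[C:1]#[CH:5]`. What sits on the reacting atoms of the nitrone? C8 carries an acetyl group and one hydrogen, and it is double-bonded to N7. N7 carries a methyl group and a formal positive charge, and its neighbour O4 carries the formal negative charge. Now the alkyne. C1 bears the isobutyl chain, and C5, at the terminus, bears only a hydrogen.

So the two ends of the nitrone, C8 and O4, must each find an alkyne carbon, and you can pair them in two ways. Take the substituted carbon at carbon path, `CC(=O)/[CH:8]=[N+:7](/C)[O-:4].CC(C)C[C:1]#[CH:5]>>CC(=O)[C@H:8]1[N:7](C)[O:4][CH:5]=[C:1]1CC(C)C`. There C8-C1 forms and O4-C5 forms, and the isobutyl chain ends up on the ring carbon next to C8. Now take the substituted carbon at oxygen path, `CC(=O)/[CH:8]=[N+:7](/C)[O-:4].CC(C)C[C:1]#[CH:5]>>CC(=O)[C@H:8]1[N:7](C)[O:4][C:1](CC(C)C)=[CH:5]1`. Here C8-C5 forms and O4-C1 forms, and the chain ends up on the ring carbon bonded to O4. Either way, two bonds form, a five-membered ring closes, C8-N7 drops to a single bond, and C1-C5 drops to a double bond. The two paths differ only in the orientation of the alkyne.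

What would you expect from the structures alone? The forecaster reasoned that the acetyl group would pull electron density out of the dipole. It reasoned that the filled orbital of the alkyne would then feed the empty orbital of the nitrone. The forecaster thought that the alkyl chain would push density toward C5. It expected that the empty orbital would be concentrated on C8, and that C5 would reach best toward it. The forecaster argued that C1 on C8 would put the isobutyl chain and the acetyl group on adjacent ring carbons. It argued that C1 on O4 would keep the two groups apart across the ring. The forecaster expected that the substituted carbon at oxygen path would have the lower barrier. It also guessed a figure for the gap between the two barriers.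

What follows is electronic energy at ωB97M-V/def2-TZVP on geometries from B3LYP-D3(BJ)/def2-SVP in the gas phase, with each barrier counted from the separated molecules, wherever nothing else is named. On the order of the two paths, the blind forecast that the substituted carbon at oxygen path would have the lower barrier holds: the barrier in electronic energy above the separated molecules at ωB97M-V/def2-TZVP//B3LYP-D3(BJ)/def2-SVP in the gas phase on the substituted carbon at carbon path, 12.4 kcal/mol, is higher than that on the substituted carbon at oxygen path, 11.2 kcal/mol. The blind forecast of 2.5 kcal/mol for the gap by which the substituted carbon at oxygen path would lie below the other, both barriers taken in electronic energy above the separated molecules at ωB97M-V/def2-TZVP//B3LYP-D3(BJ)/def2-SVP in the gas phase, came out 1.3 kcal/mol too large, which counts as a hit.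

Now follow each path to its saddle point, where the reacting atoms form a ring of five atoms and the acetyl group is s-trans. Before you look at how far the new bonds have come, fix the terms: bond orders are Wiberg bond orders in the IAO basis and charges are IAO charges, at B3LYP-D3(BJ)/def2-SVP. How long are the forming bonds? One saddle point shows C8-C1 at 2.24 Å and O4-C5 at 2.01 Å at the transition state of the substituted carbon at carbon path. O4-C5 and C8-C1 are about equally far along at the transition state of the substituted carbon at carbon path. The other saddle point shows C8-C5 at 2.16 Å and O4-C1 at 2.12 Å at the transition state of the substituted carbon at oxygen path. And how far has each path come overall? The transition state is early in both paths.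

Now set the two paths side by side. The substituted carbon at oxygen path is favoured over the substituted carbon at carbon path, of the paths computed, and the barrier in electronic energy above the separated molecules at ωB97M-V/def2-TZVP//B3LYP-D3(BJ)/def2-SVP in the gas phase of the substituted carbon at carbon path lies 1.2 kcal/mol above that of the substituted carbon at oxygen path.

What sets the two saddle points apart? Begin with the nitrone oxygen: the charge on O4 at the transition state of the substituted carbon at oxygen path, -0.43 e, is more negative than that at the transition state of the substituted carbon at carbon path, -0.40 e. Then the nitrone carbon: the charge on C8 at the transition state of the substituted carbon at oxygen path, -0.08 e, and that at the transition state of the substituted carbon at carbon path, -0.09 e, are about the same. On the alkyne side, one saddle point carries a charge of -0.27 e on C5 at the transition state of the substituted carbon at oxygen path and a charge of 0.03 e on C1. The other carries a charge of -0.16 e on C5 at the transition state of the substituted carbon at carbon path and a charge of -0.07 e on C1.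

What about the two ring products? The reaction energy in electronic energy between the separate, relaxed molecules of the two sides at ωB97M-V/def2-TZVP//B3LYP-D3(BJ)/def2-SVP in the gas phase on the substituted carbon at carbon path, -49.2 kcal/mol, is higher than that on the substituted carbon at oxygen path, -51.8 kcal/mol.

Finally, how far does the gap hang on the method? The barrier in electronic energy above the separated molecules at B3LYP-D3(BJ)/def2-SVP in the gas phase on the substituted carbon at oxygen path, 7.9 kcal/mol, and that on the substituted carbon at carbon path, 8.1 kcal/mol, are about the same.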